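The cyclopropyl member: `C[B:8](C)[C@H:2]1[CH:1]=[CH:5][CH:6]=[C:9]1C1CC1>>C[B:8](C)[C@@H:1]1[CH:2]=[C:9](C2CC2)[CH:6]=[CH:5]1`
The 2-furyl member: `C[B:8](C)[C@@H:2]1[CH:1]=[CH:5][CH:6]=[C:9]1c1ccco1>>C[B:8](C)[C@H:1]1[CH:2]=[C:9](c2ccco2)[CH:6]=[CH:5]1`
As drawn, from left to right, either reaction is a [1,5]-sigmatropic shift of a boryl group around a cyclopentadiene ring.

Same in both members: the cyclopentadiene ring of C1, C2, C5, C6 and C9, the dimethylboryl group with its boron B8, and every bond change. In each reactant the saturated ring carbon C2 carries B8 and a hydrogen. The double bonds are drawn at C1-C5 and C6-C9, and C2 is bonded to C1 on one side and to C9 on the other. B8-C1 forms and B8-C2 breaks, which puts the boron on the neighbouring ring carbon. The ring's double bonds are redrawn in the same step: C2-C9 and C5-C6 each rise to a double bond, C1-C5 and C6-C9 each drop to a single bond.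

One group differs, and it sits on C9: a cyclopropyl ring in the cyclopropyl member, a furan ring joined through its carbon next to oxygen in the 2-furyl member. C9 makes and breaks no bond to boron, but it is directly bonded to C2, the ring carbon of the breaking B8-C2 bond. Each product is again a cyclopentadiene, with C1 as the saturated ring carbon carrying B8 and a hydrogen. The group stays on C9, now double-bonded to C2, and C2 stands between C9 and C1.

Two barriers that lie 1.0 kcal/mol or less apart count as too close to call; the geometries come from the gas phase for both media; the two barriers have one kind of zero: the reactant at its lowest located minimum; the kind of energy and the level stay the same throughout: electronic energy, at B3LYP-D3(BJ)/def2-SVP. The barriers in the gas phase are 3.6 kcal/mol for the cyclopropyl member and 4.7 kcal/mol for the 2-furyl member, a gap of 1.1 kcal/mol with the cyclopropyl member as the lower. In a conductor-like polarizable continuum model of toluene the calculation gives 3.6 kcal/mol for the cyclopropyl member and 4.7 kcal/mol for the 2-furyl member; the cyclopropyl member's is the lower by 1.1 kcal/mol. The cyclopropyl member's barrier moves by 0.0 kcal/mol from the gas phase to the conductor-like model of toluene, the 2-furyl member's by 0.0 kcal/mol; the gap, the 2-furyl member's barrier less the cyclopropyl member's, stays at +1.1 kcal/mol: no move, to the tenth. Taking the counted pairs of the class together, 71 pairs of 53 reactions, barriers move by 0.1 kcal/mol in the median, gaps by 0.1 kcal/mol, each taken without its sign; in eight of ten pairs the gap moves by 0.4 kcal/mol at most; counted over the 45 pairs whose gap is called in the gas phase: the same order in the conductor-like model of toluene in 42, the other order in none, too close to call in 3; the count holds this pair too. Should a further pair of this class come up, take the gap in the gas phase as the estimate of the gap in the conductor-like model of toluene, usually to within 0.4 kcal/mol; the barriers themselves move no further in this class: 0.1 kcal/mol in the median against 0.1 kcal/mol; how true the continuum model is lies outside these numbers. Worked on this pair: a move of 0.0 kcal/mol, within the 0.4 kcal/mol that eight of ten keep; the order of the two holds, with the cyclopropyl member the lower in the gas phase as in the conductor-like model of toluene.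

How often such an estimate holds was counted on some computed cases of the class; for further cases it may hold less often.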